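`C[C:3]1=[C:2](C)[CH2:1][N:7]=[N:9][CH2:4]1`

In a series of cyclic compounds that lose dinitrogen, how does the group at one ring position change the barrier, and which other quantity changes with it?

The one position that varies is C3, and eight groups are tried there: methyl, acetyl(methyl)amino, dimethoxymethyl, ethoxycarbonyl, (methoxycarbonyl)methyl, methoxymethyl, acetoxymethyl and acetoxy. Every reactant is a ring of six atoms, as in `CC1=C(C)CN=NC1`. The methyl member reacts as `C[C:3]1=[C:2](C)[CH2:1][N:7]=[N:9][CH2:4]1>>C[C:3]([C:2](C)=[CH2:1])=[CH2:4].[N:7]#[N:9]`. Going round the ring, C1 and C4 are methylene carbons, bonded to N7 and N9, and these two nitrogens share a double bond. C2 and C3 share the other double bond, and C2 carries a methyl group in all members.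

The change is the same throughout. Two bonds break, C1-N7 and C4-N9. C1-C2 and C3-C4 rise to double bonds, and C2-C3 drops to a single bond. The two nitrogens leave as `N#N`.

The varied group sits on a carbon of the drawn double bond, directly bonded to C4 and two bonds away from C1. The atom attached to C3 sorts the members. It is nitrogen in `CC(=O)N(C)[C:3]1=[C:2](C)[CH2:1][N:7]=[N:9][CH2:4]1` and oxygen in `CC(=O)O[C:3]1=[C:2](C)[CH2:1][N:7]=[N:9][CH2:4]1`. In the other six it is carbon, and that carbon bears two oxygens in the dimethoxymethyl and ethoxycarbonyl members. The (methoxycarbonyl)methyl, methoxymethyl and acetoxymethyl members each have a methylene on C3.

How high are the barriers, group beside group? Unless something else is named, an energy here is an electronic energy at ωB97M-V/def2-TZVP on geometries from B3LYP-D3(BJ)/def2-SVP in the gas phase, and a barrier is counted from the reactant at its lowest located minimum. The group bound through nitrogen stands beside methyl: the barrier in electronic energy above the reactant at its lowest located minimum at ωB97M-V/def2-TZVP//B3LYP-D3(BJ)/def2-SVP in the gas phase for the methyl member, 15.0 kcal/mol, and that for the acetyl(methyl)amino member, 14.3 kcal/mol, are about the same. For the two members with two oxygens on the attached carbon, the barrier in electronic energy above the reactant at its lowest located minimum at ωB97M-V/def2-TZVP//B3LYP-D3(BJ)/def2-SVP in the gas phase for the ethoxycarbonyl member, 14.2 kcal/mol, is lower than that for the dimethoxymethyl member, 15.8 kcal/mol. Two of the members with a methylene on C3 come next: the barrier in electronic energy above the reactant at its lowest located minimum at ωB97M-V/def2-TZVP//B3LYP-D3(BJ)/def2-SVP in the gas phase for the (methoxycarbonyl)methyl member, 15.3 kcal/mol, and that for the methoxymethyl member, 14.8 kcal/mol, are about the same. The acetoxymethyl member stands beside the acetoxy member: the barrier in electronic energy above the reactant at its lowest located minimum at ωB97M-V/def2-TZVP//B3LYP-D3(BJ)/def2-SVP in the gas phase for the acetoxymethyl member, 14.8 kcal/mol, and that for the acetoxy member, 14.8 kcal/mol, are about the same. Over the eight, the calculation finds a range of 1.6 kcal/mol between the lowest and the highest value of the barrier in electronic energy above the reactant at its lowest located minimum at ωB97M-V/def2-TZVP//B3LYP-D3(BJ)/def2-SVP in the gas phase in the series.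

Which other quantity changes along with the barrier? By bond order is meant the Wiberg bond order in the IAO basis, by charge the IAO charge, at B3LYP-D3(BJ)/def2-SVP. The charge on C3, the atom that bears the group, comes next. Three of the carbon-attached groups give -0.10 e on C3 at the reactant end of the path for the ethoxycarbonyl member, -0.06 e on C3 at the reactant end of the path for the dimethoxymethyl member and -0.06 e on C3 at the reactant end of the path for the methoxymethyl member. The other three give -0.05 e on C3 at the reactant end of the path for the acetoxymethyl member, -0.03 e on C3 at the reactant end of the path for the (methoxycarbonyl)methyl member and -0.02 e on C3 at the reactant end of the path for the methyl member. For the groups attached through nitrogen and through oxygen, the charges are 0.05 e on C3 at the reactant end of the path for the acetyl(methyl)amino member and 0.15 e on C3 at the reactant end of the path for the acetoxy member. Across the series the barrier in electronic energy above the reactant at its lowest located minimum at ωB97M-V/def2-TZVP//B3LYP-D3(BJ)/def2-SVP in the gas phase shows no usable straight-line relation with the charge on C3 at the reactant end of the path.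

How evenly do the two bonds go at the transition state? C4-N9 at the transition state of the ethoxycarbonyl member, 1.74 Å, is shorter than C1-N7, 1.95 Å, with a synchronicity of 0.84 at the transition state of the ethoxycarbonyl member. C4-N9 at the transition state of the acetoxymethyl member, 1.79 Å, is shorter than C1-N7, 1.88 Å, with a synchronicity of 0.93 at the transition state of the acetoxymethyl member. C1-N7 at the transition state of the methyl member, 1.83 Å, and C4-N9, 1.83 Å, are about the same, with a synchronicity of 1.00 at the transition state of the methyl member.

What position on the path does the transition state take? For the group bound through nitrogen, the two breaking bonds have made 40% of their change in bond order on average at the transition state of the acetyl(methyl)amino member, and the transition state of the acetyl(methyl)amino member is central. For the ester on C3, the two breaking bonds have made 40% of their change in bond order on average at the transition state of the ethoxycarbonyl member, and the transition state of the ethoxycarbonyl member is early.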